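`O=[C:7]=[CH:1]Br.FC[CH:3]=[O:5]>>O=[C:7]1[C@H:1](Br)[C@@H:3](CF)[O:5]1`

`O=[C:7]=[CH:1]F.FC[CH:3]=[O:5]>>O=[C:7]1[C@H:1](F)[C@@H:3](CF)[O:5]1`

Each of the two reactions drawn here, read from left to right, is a [2+2] cycloaddition of a ketene with a carbonyl compound to a beta-lactone.

Same in the bromo member and the fluoro member: the aldehyde partner, fluoroacetaldehyde, with C3 double-bonded to O5 and a fluoromethyl group on C3, and the ketene skeleton, where C7 is double-bonded to its own oxygen and to C1. Two bonds form, C1-C3 and C7-O5. No bond breaks outright: C1-C7 drops to a single bond, and so does C3-O5. The group that differs sits on C1, next to one hydrogen: bromine in the bromo member, fluorine in the fluoro member. So it stands directly on a reacting atom, one end of the new C1-C3 bond. Each product is a four-membered ring of three carbons and one oxygen. The halogen stays on C1, the fluoromethyl group on C3, and C7 keeps its oxygen as the lactone carbonyl.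

The barriers are given at B3LYP-D3(BJ)/def2-SVP, in the gas phase, all of them; the two barriers have the same kind of zero: the separated molecules; the geometries come from B3LYP-D3(BJ)/def2-SVP for both kinds of energy, the harmonic frequencies from the same level; a gap is called only where it is larger than 1.0 kcal/mol; 298.15 K and 1 atm, ideal gas, are the conditions of the free energies; the free energy, unlike the electronic energy, counts that two separate molecules give up free motion to reach one saddle point. The bromo member's barrier stands at 15.1 kcal/mol and the fluoro member's at 8.7 kcal/mol in electronic energy, a gap of 6.4 kcal/mol with the fluoro member as the lower. In free energy the calculation gives 28.7 kcal/mol for the bromo member and 22.5 kcal/mol for the fluoro member: the fluoro member has the lower barrier, by 6.2 kcal/mol. The change from electronic energy to free energy moves the bromo member's barrier by +13.6 kcal/mol and the fluoro member's by +13.8 kcal/mol; the fluoro member's barrier less the bromo member's makes a gap of -6.4 kcal/mol before the change and of -6.2 kcal/mol after, a move of 0.2 kcal/mol. Over 461 counted pairs, made of 357 reactions of this class, the sizes of the moves have these medians: 14.1 kcal/mol for a barrier, 0.3 kcal/mol for a gap; for eight of ten gaps the move is 0.8 kcal/mol or less; 338 of the pairs have a gap that is called in electronic energy: in free energy the order is kept in 325 of these, turned round in none and too close to call in 13; the count takes in this pair too. For a further pair of this class, the gap in electronic energy carries over to free energy as it is, within 0.8 kcal/mol in eight cases of ten; a single barrier is another matter: its median move, 14.1 kcal/mol, is at least twice the gap's, 0.3 kcal/mol; these numbers are on the change of the kind of energy alone, not on how true the harmonic treatment is. With 0.2 kcal/mol, the move of this pair's gap lies within the allowance of 0.8 kcal/mol; the fluoro member has the lower barrier in electronic energy and in free energy alike: the order holds.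

How often such an estimate holds was counted on some computed cases of the class; for further cases it may hold less often.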